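Which bonds have to be made and broken in `N#CCC[C:5](CCC#N)=[O+:1][O-:4].[NH3:7]>>N#CCC[C:5](CCC#N)([O:1][OH:4])[NH2:7]`? Two bonds form, C5-N7 and O4-H7, and one breaks, N7-H7. The step drawn here, read from left to right, is an addition of an N-H bond across a carbonyl oxide.

What stands on the left? Two separate molecules. One is the carbonyl oxide `N#CCC[C:5](CCC#N)=[O+:1][O-:4]`, drawn with C5 double-bonded to O1, a positive formal charge on O1 and a negative formal charge on O4. The other is ammonia, `[NH3:7]`, whose nitrogen is N7 and one of whose three hydrogens is H7.

What stands on the right? One molecule, `N#CCC[C:5]([NH2:7])(CCC#N)[O:1][OH:4]`, drawn with no formal charge on any atom. C5 carries an amino group through N7 and a hydroperoxy group through O1, and C5-O1 drops to a single bond.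

Where does H7 end up? On O4, the terminal oxygen of the carbonyl oxide. The negative formal charge of O4 is gone on the right, and the positive formal charge of O1 is gone with it. N7 is bonded to C5 on the right and carries two hydrogens.

What sits at the reacting carbon? C5 bears two identical chains, each of two methylene groups ending in a cyano group, and it bears no hydrogen.

In this class two molecules become one; a reaction energy here is the product side's energy less the reactant side's, taken between the separate, relaxed molecules of the two sides; the level is B3LYP-D3(BJ)/def2-SVP in the gas phase, for geometries and harmonic frequencies too; for the free energies every species is an ideal gas at 1 atm and 298.15 K; the entropy term is minus the temperature times the change of entropy, product side less reactant side, a plus sign for entropy lost. In electronic energy the reaction energy is -45.9 kcal/mol, in free energy -30.5 kcal/mol: this step's correction comes to +15.4 kcal/mol. +12.1 kcal/mol is the entropy term by itself: two freely moving molecules have become one, which trades translation and rotation for vibration; the remaining +3.3 kcal/mol of the correction comes from zero-point energy and thermal enthalpy. Taking every class together, over 30,148 computed steps in which two molecules become one, none larger than 28 non-hydrogen atoms, the middle one of the corrections is +18.1 kcal/mol; four in five stay between +16.0 kcal/mol and +19.8 kcal/mol; where no class is known, the rule by the count of molecules serves: add 18.1 kcal/mol to the electronic reaction energy and keep a margin of 2.1 kcal/mol. That margin comes from the classes counted, most of them cycloadditions, and does not hold for every class: many steps that join two molecules add only about 15 kcal/mol. +15.8 kcal/mol is the median correction of 41 counted steps of this one class; four in five of them lie from +13.9 kcal/mol to +17.2 kcal/mol; this step lies inside that range. The class's own rule puts the reaction energy in free energy of a further step of the class at its electronic reaction energy plus 15.8 kcal/mol, margin 1.9 kcal/mol, and at least four in five of the counted corrections lie that near the median; a margin here is on the correction alone, not on the reaction energy's own accuracy. On this step the rule by the count of molecules gives -27.8 kcal/mol against -30.5 kcal/mol computed: 2.7 kcal/mol apart, outside the count's margin of 2.1 kcal/mol. The class's rule, worked likewise: -45.9 kcal/mol plus 15.8 kcal/mol gives -30.1 kcal/mol, and that lies 0.4 kcal/mol from the computed -30.5 kcal/mol, inside the class's margin of 1.9 kcal/mol; here the class's rule comes nearer.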